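Which bonds have to be made and broken in `C=[C:1](N)[C:2](C)(C(O)[CH:8]=[O:7])[OH:4]>>C=[C:1](N)[CH:8](C(O)[C:2](C)=[O:4])[OH:7]`, and what barrier does the step have? This step is classed by the bonds that change in it: a carbon-carbon bond forms, a hydrogen-oxygen bond forms, a carbon-carbon bond breaks, a hydrogen-oxygen bond breaks, a carbon-oxygen single bond becomes a double bond and a carbon-oxygen double bond becomes a single bond; the other members are steps that start from one molecule, taken from two public data sets and computed anew, that share this pattern. Of a structure only the changing bonds, and which of them have an atom in common, decide on membership; 10 non-hydrogen atoms is the largest member's size.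

C8-C1 and O7-H4 have to form, and C2-C1 and O4-H4 have to break. In the same step C2-O4 rises to a double bond and C8-O7 drops to a single bond. The reactant is a neutral open-chain molecule with no formal charge drawn on any atom. C8 is an aldehyde carbon: it carries O7 as its double-bonded oxygen, one hydrogen, and a bond to a carbon that bears a hydroxyl group. That hydroxyl-bearing carbon links C8 to C2. C2 has no hydrogen: its four bonds go to the linking carbon, to a methyl group, to the hydroxyl oxygen O4 and to C1. O4 carries H4. C1 is one end of a carbon-carbon double bond, with a methylene group at the other end, and it bears an amino group. The unit built on C1 passes from C2 to C8, and H4 passes from O4 to O7. At the saddle point C1, C2, O4, H4, O7 and C8 form a ring of six atoms, and the linking carbon is no member of that ring. In the product the new C8-C1 bond places the amino-bearing alkene unit on C8, and the new O7-H4 bond makes O7 a hydroxyl oxygen on that carbon. C2 is now a ketone carbon, with O4 as its carbonyl oxygen.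

Both barriers count from the minimum at the reactant end of the path, at B3LYP-D3(BJ)/def2-SVP, with geometries and harmonic frequencies of that level, as an ideal gas at 298.15 K and 1 atm; in this class one molecule passes through the saddle point. A Gibbs free energy of activation adds to the electronic barrier the changes in zero-point energy, thermal enthalpy and, times minus the temperature, entropy. This step's barrier: 55.4 kcal/mol in electronic energy, 53.0 kcal/mol in free energy; the correction is -2.4 kcal/mol. 162 steps of the class are counted: their median correction is -2.6 kcal/mol, and four of five run from -4.0 kcal/mol to -1.5 kcal/mol; this step's correction lies inside that range. The rule to carry over: electronic barrier less 2.6 kcal/mol gives the barrier in free energy, within 1.4 kcal/mol for at least four in five counted steps. 55.4 kcal/mol less 2.6 kcal/mol leaves 52.8 kcal/mol; computed: 53.0 kcal/mol; the gap, 0.2 kcal/mol, lies inside the margin.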